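A methoxy group on one alkene carbon and a cyano group on the other are what sit next to the reacting atoms in `[CH:3]#[N+:9][CH2-:4].CO/[CH:1]=[CH:7]/C#N>>CO[C@H:1]1[CH:3]=[N:9][CH2:4][C@@H:7]1C#N`. The step drawn here, read from left to right, is a 1,3-dipolar cycloaddition of a nitrile ylide to an alkene.

What does the three-atom partner `[CH:3]#[N+:9][CH2-:4]` carry at its atoms? Hydrogens alone, with no other group. Its chain runs C3, N9, C4. C3 holds one hydrogen and is joined to N9 by a triple bond. N9 bears the formal positive charge. C4 is a methylene end, with two hydrogens and the formal negative charge.

And the alkene `CO/[CH:1]=[CH:7]/C#N`? C1 bears the methoxy group and one hydrogen, and C7 bears the cyano group and one hydrogen. As drawn, these two groups stand on opposite sides of the C1-C7 double bond.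

Which end of the chain meets which alkene carbon? Two bonds form. C3-C1 forms, and it joins the carbon with the triple bond to the carbon with the methoxy group. C4-C7 forms, and it joins the methylene end to the carbon with the cyano group. C1-C7 drops to a single bond.

What is new in the product `CO[C@H:1]1[CH:3]=[N:9][CH2:4][C@@H:7]1C#N`? The two new bonds close a five-membered ring of C1, C3, N9, C4 and C7, with nitrogen as its one heteroatom. The ring holds a double bond between C3 and N9, and the formal charges are gone. C1 and C7 are now stereocentres, each bearing one hydrogen and its own group, with the configurations as drawn.

B3LYP-D3(BJ)/def2-SVP, gas phase, for energies, geometries and harmonic frequencies alike; in this class two molecules meet at the saddle point, and both barriers count from the separated molecules. Added here is the change in zero-point energy, the energy that a molecule's vibrations keep even at absolute zero. A correction of +1.2 kcal/mol leads from 4.2 kcal/mol in electronic energy to 5.4 kcal/mol with zero-point energy. Four in five of 104 counted reactions of the class show a correction from +1.0 kcal/mol to +1.6 kcal/mol, median +1.4 kcal/mol. For a further reaction of the class: its electronic barrier plus 1.4 kcal/mol, margin 0.4 kcal/mol: enough in at least four of five counted reactions. 4.2 kcal/mol plus 1.4 kcal/mol makes 5.6 kcal/mol; computed: 5.4 kcal/mol; the gap, 0.2 kcal/mol, lies inside the margin.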